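`C/[CH:3]=[CH:8]/[CH2:4][O:6][CH:2]=[CH2:5]>>C[C@H:3]([CH2:5][CH:2]=[O:6])[CH:8]=[CH2:4]`

`C[Si](C)(C)/[CH:3]=[CH:8]/[CH2:4][O:6][CH:2]=[CH2:5]>>C[Si](C)(C)[C@@H:3]([CH2:5][CH:2]=[O:6])[CH:8]=[CH2:4]`

Taken from left to right as drawn, each of the two reactions is a Claisen-type [3,3]-sigmatropic rearrangement of an allyl vinyl or allyl aryl ether, sulfide or amine.

The methyl member and the trimethylsilyl member share one reacting chain of atoms: C3, C8, C4, O6, C2 and C5, in that sequence. On the left-hand side of each reaction stands an open-chain ether: O6 joins the vinyl group, with its double bond C5-C2, to the methylene carbon C4, and C4 is bonded to C8 of the double bond C8-C3. On the right-hand side of each stands an open-chain aldehyde that carries a terminal vinyl group. In both reactions the right-hand side has a new single bond C5-C3, and O6-C4 is gone. C2-O6 rises to a double bond, the carbonyl group of the aldehyde, and C4-C8 rises to a double bond, with C4 as its methylene end. C5-C2 drops to a single bond, and C8-C3 drops to a single bond. The one group changed is the substituent on C3: methyl in the methyl member, trimethylsilyl in the trimethylsilyl member. On the left-hand side that group sits on C3, an alkene carbon. On the right-hand side it sits on the same atom, now a saturated carbon that also carries C5, C8 and one hydrogen.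

Reactants and products keep the structures optimised at B3LYP-D3(BJ)/def2-SVP, at whichever level their energy is computed; what is compared throughout is the electronic reaction energy in the gas phase; a difference of 1.0 kcal/mol or less is too close to call; above that, the lower reaction energy is the more negative or less positive one; either member's reaction energy is a difference between the reactant and the product, each at its lowest located minimum: right-hand side less left-hand side.

At B3LYP/def2-SVP the reaction energy of the methyl member is -13.0 kcal/mol and that of the trimethylsilyl member -12.4 kcal/mol; the two differ by 0.6 kcal/mol: too close to call.

Taken at B3LYP-D3(BJ)/def2-SVP, the reaction energy is -14.7 kcal/mol in the methyl member's case and -17.3 kcal/mol in the trimethylsilyl member's: a difference of 2.6 kcal/mol, and the trimethylsilyl member lies lower.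

On paper, the trimethylsilyl member's reaction forwards and the methyl member's backwards add up to an exchange, whose energy is the trimethylsilyl member's reaction energy less the methyl member's.

Putting B3LYP-D3(BJ)/def2-SVP in place of B3LYP/def2-SVP shifts the methyl member's reaction energy by -1.7 kcal/mol and the trimethylsilyl member's by -4.9 kcal/mol: the difference goes from +0.6 kcal/mol to -2.6 kcal/mol, a change of 3.2 kcal/mol.

For 1,479 counted pairs from 1,517 reactions of the class, 0.7 kcal/mol is the median size of a difference's change, 1.5 kcal/mol that of a reaction energy's shift; in eight pairs out of ten the change is 1.5 kcal/mol or less; a lower member is named at B3LYP/def2-SVP in 1,088 pairs; at B3LYP-D3(BJ)/def2-SVP that member stays lower in 931, gives way in 5, and the call is too close in 152; the pairs counted for the class include this pair.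

Looking ahead to the next pair of this class, no correction is applied: the difference at B3LYP/def2-SVP is taken over at B3LYP-D3(BJ)/def2-SVP, and eight times out of ten that misses by 1.5 kcal/mol or less; the ranking is kept in 931 of 1,088 ranked pairs; for a single reaction energy the median shift is 1.5 kcal/mol: at least twice a difference's 0.7 kcal/mol; agreement between the two settings is counted; the accuracy of either level is a separate matter.

Held against that rule, this pair's difference changes by 3.2 kcal/mol, outside the rule's 1.5 kcal/mol; the call is too close at B3LYP/def2-SVP; at B3LYP-D3(BJ)/def2-SVP the lower reaction energy belongs to the trimethylsilyl member.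

How often such an estimate holds was counted on some computed cases of the class; for further cases it may hold less often.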